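Look at `C[C:12]1=[N:13][CH2:10][CH2:1][O:5]1`, and then at `O=[N+:7]([O-])[CH2:9][CH:8](O)[OH:3]`. These are your two starting molecules, and they share no atom and no label. Let us read each of them with care before any energy comes in.

Take the ring molecule. What is it made of? It is a ring of five atoms, C12, N13, C10, C1 and O5, with O5 bonded back to C12. C12 carries a methyl group outside the ring and is drawn with a double bond to N13. C10 and C1 are two methylene groups side by side, C10 on the nitrogen and C1 on the oxygen. You find no formal charge anywhere on it.

Now the whole change: `C[C:12]1=[N:13][CH2:10][CH2:1][O:5]1>>C[C-:12]=[N+:13]=[CH2:10].[O:5]=[CH2:1]`. Which bonds go? C12-O5 breaks, and C10-C1 breaks. Cut a ring at two places and you hold two fragments. One fragment is `[O:5]=[CH2:1]`, formaldehyde, in which C1-O5 rises to a double bond. The other fragment is `C[C-:12]=[N+:13]=[CH2:10]`, a chain of C12, N13 and C10 with the methyl group still on C12. In this chain N13-C10 rises to a double bond. The bond between the methyl-bearing carbon and the nitrogen is drawn double at both ends of the arrow. N13 now carries a formal plus and C12 a formal minus, two charges that were absent at the start. Does any bond form between atoms that were unbonded? None is drawn. At the transition state the reacting atoms form a ring of five atoms.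

Turn to the second reaction, `O=[N+:7]([O-])[CH2:9][CH:8](O)[OH:3]>>O=[N+:7]([O-])[C@@H:8](O)[CH2:9][OH:3]`. The starting molecule is an open chain of two carbons. C9 is a methylene group that holds the nitro group through N7. C8, its neighbour, carries one hydrogen and two hydroxyl groups, and one of these has the labelled oxygen O3. What happens here? C9-N7 breaks and C8-O3 breaks, while C8-N7 forms and C9-O3 forms. The carbon-carbon bond of the chain is there at both ends of the arrow. In `O=[N+:7]([O-])[C@@H:8](O)[CH2:9][OH:3]` C8 holds the nitro group, the unlabelled hydroxyl group and its hydrogen, and it is drawn as a stereocentre. C9 is still a methylene group and now bears the hydroxyl group of O3. O3 is drawn with its hydrogen on both sides. The formal charges of the nitro group stand at the start and at the end alike. At the transition state the reacting atoms, N7, C9, C8 and O3, form a ring of four atoms.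

Where are the two alike, read off the drawings? Each starts from a single molecule built of carbon, hydrogen, nitrogen and oxygen. In each, two bonds break, and one of them joins a carbon to an oxygen. Where do they part? One molecule is a ring and the other a chain. One reaction forms no bond at all, the other forms two. One creates formal charges, the other carries its charges along. One ends with a carbonyl group that was absent at the start, the other ends with the groups it began with, placed anew. On the count of molecules and on hydrogen, the first reaction's one reactant molecule ends as two molecules, the second reaction's stays one; in neither is a hydrogen among the atoms whose bonds form or break.

How high is each barrier, and in which kind of energy? The level is ωB97M-V/def2-TZVP on geometries from B3LYP-D3(BJ)/def2-SVP in the gas phase throughout; each barrier is counted from the minimum at the reactant end of the path. Zero-point and thermal terms come from the frequencies at B3LYP-D3(BJ)/def2-SVP, at 298.15 K. From electronic energy to free energy, the first reaction's barrier in kcal/mol reads 77.3, 72.1 (zero-point energy added), 73.2 (enthalpy), 70.5 (free energy, harmonic, 1 atm), 70.8 (free energy, low modes after Grimme, 1 M). The second reaction's barrier in kcal/mol: electronic energy 80.7; with zero-point energy 77.4; enthalpy 77.6; free energy (harmonic, 1 atm) 77.7; free energy (low modes after Grimme, 1 M) 77.4.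

What does the zero-point energy do to each of them? In the calculation, adding zero-point energy moves the first reaction's barrier by -5.2 kcal/mol and the second reaction's by -3.3 kcal/mol: the first reaction's step is the lower by 1.9 kcal/mol. And the step that leads on from the enthalpy? The computed thermal terms say that from enthalpy to free energy (harmonic, 1 atm) the second reaction's barrier shifts by +0.1 kcal/mol and the first reaction's by -2.7 kcal/mol; 2.8 kcal/mol lies between the two steps, and the higher one is the second reaction's. How do the two zero-point steps sit among other computed reactions of their own kind? Among the 1,588 computed reactions in which one molecule ends as more the zero-point step has a median of -4.2 kcal/mol and its first and last tenth at -6.1 kcal/mol and -2.3 kcal/mol: the first reaction's, -5.2 kcal/mol, lies between these two tenths. -3.3 kcal/mol is the second reaction's zero-point step; the 5,363 computed reactions in which one molecule stays one have a median of -2.2 kcal/mol, with the first tenth at -3.9 kcal/mol and the last at -0.9 kcal/mol: it lies between the two tenths. What about the change of standard state? Moving the standard state from 1 atm to 1 M leaves both free-energy barriers as they are: in each reaction one species goes in and one saddle point comes out. Which barrier stands above the other at the two ends of the walk? By the calculation, the second reaction's barrier is the higher in both: by 3.4 kcal/mol in electronic energy and by 6.6 kcal/mol in free energy (low modes after Grimme, 1 M), a gap wider by 3.2 kcal/mol. And how often does a pair of this kind behave this way in its zero-point steps? As in 66 of 100 pairs of this kind, the reaction whose molecule ends as more has the lower zero-point step.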